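`c1c(cccc1)[C@@H]1C[C@]2(C[CH2:2][N:3]([C@@H:7]1[C@H](c1ccccc1)C2)[C:5]([CH2:4][CH2:1]N1CCCCC1)=[O:6])N(C)C`

We put our marker on C5-N3, the bond joining the carbonyl carbon to the ring nitrogen of this bridged bicycle:

`c1c(cccc1)[C@@H]1C[C@]2(C[CH2:2][N:3]([C@@H:7]1[C@H](c1ccccc1)C2)[C:5]([CH2:4][CH2:1]N1CCCCC1)=[O:6])N(C)C`

No bond forms or breaks: this is a turn around the carbon-nitrogen bond in a tertiary amide. On the board, N3 carries C2, a ring methylene, and C7, a bridgehead methine with a phenyl-bearing carbon on each flank. C5 carries O6 and the chain through C4 and C1, which ends on the nitrogen of a piperidine ring, and a dimethylamino group sits on the other bridgehead. In the form it leaves C7 stands on the side of O6, and in the form it reaches C2 does. Behind both energies and geometries stands the neural network potential OrbMol v2.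

The forecaster saw only the drawing and the motion. It took C7 for one of the bulkiest groups a nitrogen can carry and C2 for a plain methylene, and it judged the starting rotamer comfortable, with the compact oxygen facing the crowded side and the chain methylene beside C2. It expected the end form to lie somewhat higher, with C4 pushed toward the phenyl groups, though the flexible chain could turn away and find some contact with a phenyl ring. It began from a simple tertiary amide in the gas phase, where nothing around the molecule steadies the polar planar form. It then reasoned that crowding at nitrogen already strains that form and that twisting relieves the acyl group's clash with the bridgehead substituents, which should bring the saddle down. At the saddle it pictured nitrogen giving up its donation into the carbonyl and turning pyramidal, with the axis stretching to a nearly single-bond value.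

Now we walk the computed path. The potential was built to copy ωB97M-V in def2-TZVPD. We take the geometry first, tracking the torsions about the axis, then the nitrogen, the carbonyl and the chain in turn. In the form it leaves the dihedral angle O6-C5-N3-C2 is about 165°, at the transition state 65°, in the form it reaches about -5°. The torsion O6-C5-N3-C7 reads -65° in the transition structure, against about 0° in the form it leaves and about -165° in the form it reaches. At the saddle point both groups on N3 lean toward O6, one on each face of the carbonyl plane. At the transition state C5-N3 is 1.44 Å; it is 1.37 Å in the form it leaves and 1.38 Å in the form it reaches. The guess of 1.44 Å for the axis at the saddle point met the computed value. The angle sum at N3 is 359° in the form it leaves, about 335° at the saddle point and 357° in the form it reaches. In the form it leaves C5-O6 is 1.22 Å, at the transition state 1.20 Å, in the form it reaches 1.22 Å. The group joined through C5-C4 turns as well, and at the transition state the dihedral angle N3-C5-C4-C1 comes to 168°; it is about 105° in the form it leaves and about 170° in the form it reaches.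

We turn to the energies. The zero is the starting form, with gas-phase electronic energy. The molecule crosses a barrier of 14.1 kcal/mol. The path was traced from one initial conformer. On the barrier the forecaster named 15.5 kcal/mol, which is 1.4 kcal/mol too high. We also write down a barrier of 15.3 kcal/mol for the way back. Counted from the start, the final form is 1.2 kcal/mol lower. On the end minus the start the forecaster named 1.5 kcal/mol, which is 2.7 kcal/mol too high. Just one of the two ways over the top was calculated.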